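Bonds to make and break in `Cc1cc(Cl)c[n:2][c:7]1[N:5]=[N+:3]=[N-:4]>>Cc1cc(Cl)c[n:2]2[c:7]1[n:5][n:3][n:4]2`: N2-N4 is the one to make, and none breaks as drawn. On the left, C7 sits in the six-membered ring between the ring nitrogen N2 and the carbon bearing the methyl group. C7 also carries the azide chain N5, N3, N4, attached through N5. The end of that chain, N4, is the atom that bonds to N2. N3 carries a formal plus charge and N4 a formal minus charge on the left, while the right side is drawn with no formal charges. Closing N2-N4 gives a five-membered ring of N2, C7, N5, N3 and N4, which shares N2 and C7 with the old ring. C7-N5 is drawn single on the left and gains double-bond character. N3-N4 is drawn double on the left. The methyl group and the chlorine take no part as drawn.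

The step drawn here, read from left to right, is an azide-tetrazole ring closure.

The saddle point and the minima on both sides were optimised at B3LYP-D3(BJ)/def2-SVP, and every other level here is a single point on those geometries. Open questions: how high is the barrier at the geometry's own level? What barrier comes out at M06-2X/6-31G(d), and what at M06-2X/def2-TZVP? And what reaction energy goes with each of the three?

Here the level is B3LYP-D3(BJ)/def2-SVP in the gas phase, energies are told in electronic energy and a barrier is measured from the reactant at its lowest located minimum, save where something else is named. Starting from the optimised structures, the calculation has a barrier of 20.7 kcal/mol in electronic energy above the reactant at its lowest located minimum at B3LYP-D3(BJ)/def2-SVP in the gas phase. The first single point gives a barrier of 21.4 kcal/mol in electronic energy above the reactant at its lowest located minimum at M06-2X/6-31G(d)//B3LYP-D3(BJ)/def2-SVP in the gas phase. The second single point yields a barrier of 23.7 kcal/mol in electronic energy above the reactant at its lowest located minimum at M06-2X/def2-TZVP//B3LYP-D3(BJ)/def2-SVP in the gas phase.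

Now the reaction energies, with the levels in the same order. The optimised minima give a reaction energy that comes to 2.1 kcal/mol in electronic energy between the reactant and the product, each at its lowest located minimum at B3LYP-D3(BJ)/def2-SVP in the gas phase. The first single point has a reaction energy that comes to -3.9 kcal/mol in electronic energy between the reactant and the product, each at its lowest located minimum at M06-2X/6-31G(d)//B3LYP-D3(BJ)/def2-SVP in the gas phase. The second single point comes out with a reaction energy that comes to -1.4 kcal/mol in electronic energy between the reactant and the product, each at its lowest located minimum at M06-2X/def2-TZVP//B3LYP-D3(BJ)/def2-SVP in the gas phase.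

Back to the barrier, to note how far each single point lies from the geometry's own level. Take the first single point. With B3LYP-D3(BJ)/def2-SVP as the reference, M06-2X/6-31G(d)//B3LYP-D3(BJ)/def2-SVP moves the barrier, counted from the reactant at its lowest located minimum, by no more than 0.7 kcal/mol, in electronic energy in the gas phase: the two values count as about the same. Then the second single point. With B3LYP-D3(BJ)/def2-SVP as the reference, M06-2X/def2-TZVP//B3LYP-D3(BJ)/def2-SVP gives a barrier, counted from the reactant at its lowest located minimum, that is 3.0 kcal/mol higher, in electronic energy in the gas phase.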